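`c1ccc(C/[CH:7]=[S+:9]/[O-:4])cc1.FC(F)(F)[C:1]#[CH:3]`

The ring of atoms in which the bonds change at the saddle point has five members, C7, S9, O4, C3 and C1, and it belongs to the reaction `c1ccc(C/[CH:7]=[S+:9]/[O-:4])cc1.FC(F)(F)[C:1]#[CH:3]>>FC(F)(F)[C:1]1=[CH:3][O:4][S:9][C@@H:7]1Cc1ccccc1`. Two molecules enter this step. The first, `[O-:4]/[S+:9]=[CH:7]/Cc1ccccc1`, holds a unit of three atoms running from C7 through S9 to O4. C7 carries one hydrogen and a benzyl group, a methylene linked to a phenyl ring, and a double bond joins it to S9. S9 bears a formal positive charge, while O4, singly bonded to S9, bears a formal negative charge. The second molecule, `[CH:3]#[C:1]C(F)(F)F`, has no formal charges: a triple bond joins C1 and C3, C1 carries the trifluoromethyl group, and C3 is the terminal carbon with its one hydrogen. C7 and O4 are the two ends of the three-atom unit, and C1 and C3 are the two ends of the triple bond. Joining end to end closes a ring, so the three-atom unit and the two-atom unit become one cycle. The drawn product, `FC(F)(F)[C:1]1=[CH:3][O:4][S:9][C@@H:7]1Cc1ccccc1`, pairs C7 with C1 and O4 with C3. Its five-membered ring runs C1, C3, O4, S9, C7 and back to C1. C7-S9 drops to a single bond in this structure, and C1-C3 drops to a double bond inside the ring. O4-S9 is drawn as a single bond on both sides, and neither S9 nor O4 bears a formal charge in the product. C7 now carries four different substituents: its hydrogen, the benzyl group, S9 and C1. Both new bonds form in the same step, across one saddle point. Each number in a solvent rests on single points at the gas-phase geometries, in electronic energy at B3LYP-D3(BJ)/def2-SVP, and is set against the gas phase; the barrier is counted from the complex of the two partners; up to 0.5 kcal/mol counts as about the same. For the closure of this ring, the calculation finds a barrier of 14.3 kcal/mol in the gas phase. In acetonitrile the conductor-like model raises the barrier by 0.6 kcal/mol and SMD raises it by 0.3 kcal/mol: the second counts as about the same as in the gas phase. In toluene the conductor-like model raises the barrier by 0.3 kcal/mol and SMD leaves it unchanged to the tenth of a kcal/mol: both count as about the same as in the gas phase. Acetonitrile and toluene leave the barrier about where the other does, 0.3 kcal/mol apart, both in the conductor-like model. The charges are IAO charges. The labelled atoms are C1 and C3 of the triple bond and C7, S9 and O4 of the three-atom unit, and at them C7-C1 and O4-C3 form as new bonds, C7-S9 drops to a single bond and C1-C3 drops to a double bond. Signs aside, the labelled atoms bear 0.37 e less charge at the transition state than at the reactant end of the path. In every 100 steps computed alike whose labelled atoms bear over 0.10 e less charge, signs aside, at the transition state, acetonitrile in the conductor-like model lowers the barrier in 31, raises it in 33 and leaves it about the same in 36: this step belongs to the 33 with the higher barrier; in SMD acetonitrile leaves this step's barrier about the same. Oxidised sulfur needs a larger basis than def2-SVP. With the geometries unchanged, a better level, ωB97M-V/def2-TZVP, gives this step a gas-phase barrier of 21.4 kcal/mol.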